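How high is the barrier for `c1ccc([C:8]#[N+:2][S-:9])cc1.C/[CH:4]=[CH:3]\CC#N>>C[C@@H:4]1[C:8](c2ccccc2)=[N:2][S:9][C@@H:3]1CC#N`, and how much does that number change from one level of theory to another?

Two bonds have to be made, C8-C4 and S9-C3, and no bond is drawn as broken. C4-C3, drawn double in the alkene, drops to a single bond in the product. C8-N2 is drawn triple in the reactant, with a formal plus charge on N2 and a formal minus charge on S9, and it stands double in the product. C8 carries the phenyl ring on both sides of the arrow. C4 carries the methyl group, and C3 carries a methylene with the cyano group on it. Closing both new bonds joins C3, C4, C8, N2 and S9 into a ring of five atoms. As drawn, from left to right, this step is a 1,3-dipolar cycloaddition of a nitrile sulfide to an alkene.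

The saddle point and the minima on both sides were optimised at B3LYP-D3(BJ)/def2-SVP, and every other level here is a single point on those geometries. So two questions stay open. How high does the saddle point stand above the two separated molecules? And what does each single point give for that height? What follows is electronic energy at B3LYP-D3(BJ)/def2-SVP in the gas phase, with each barrier counted from the separated molecules, wherever nothing else is named. The optimised saddle point has a barrier that comes to 5.3 kcal/mol in electronic energy above the separated molecules at B3LYP-D3(BJ)/def2-SVP in the gas phase. The first single point brings a barrier that comes to 9.7 kcal/mol in electronic energy above the separated molecules at ωB97M-V/def2-TZVP//B3LYP-D3(BJ)/def2-SVP in the gas phase. The second single point brings a barrier that comes to 11.9 kcal/mol in electronic energy above the separated molecules at ωB97X-D/def2-TZVP//B3LYP-D3(BJ)/def2-SVP in the gas phase. The third brings a barrier that comes to 10.7 kcal/mol in electronic energy above the separated molecules at ωB97X-D/6-311+G(d,p)//B3LYP-D3(BJ)/def2-SVP in the gas phase.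

What about the other end of the path, the ring `C[C@@H]1C(c2ccccc2)=NS[C@@H]1CC#N`? The optimised minima have a reaction energy of -43.5 kcal/mol in electronic energy between the separate, relaxed molecules of the two sides at B3LYP-D3(BJ)/def2-SVP in the gas phase. The first single point brings a reaction energy of -51.7 kcal/mol in electronic energy between the separate, relaxed molecules of the two sides at ωB97M-V/def2-TZVP//B3LYP-D3(BJ)/def2-SVP in the gas phase. The second brings a reaction energy of -47.7 kcal/mol in electronic energy between the separate, relaxed molecules of the two sides at ωB97X-D/def2-TZVP//B3LYP-D3(BJ)/def2-SVP in the gas phase. The third brings a reaction energy of -48.6 kcal/mol in electronic energy between the separate, relaxed molecules of the two sides at ωB97X-D/6-311+G(d,p)//B3LYP-D3(BJ)/def2-SVP in the gas phase.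

Now return to the saddle point, and set each single point beside the optimisation's own barrier, in the same order. Going from B3LYP-D3(BJ)/def2-SVP to ωB97M-V/def2-TZVP//B3LYP-D3(BJ)/def2-SVP, in electronic energy in the gas phase, raises the barrier, counted from the separated molecules, by 4.4 kcal/mol. Next, going from B3LYP-D3(BJ)/def2-SVP to ωB97X-D/def2-TZVP//B3LYP-D3(BJ)/def2-SVP, in electronic energy in the gas phase, raises the barrier, counted from the separated molecules, by 6.6 kcal/mol. Finally, going from B3LYP-D3(BJ)/def2-SVP to ωB97X-D/6-311+G(d,p)//B3LYP-D3(BJ)/def2-SVP, in electronic energy in the gas phase, raises the barrier, counted from the separated molecules, by 5.4 kcal/mol.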